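What do the drawn structures alone settle? The azide `C=CC[N:5]=[N+:2]=[N-:3]` carries an allyl group on N5. N2 in the middle bears the formal positive charge and the terminal N3 the formal negative one. The alkene `CC[C:1](C)=[CH2:6]` has its double bond between C1 and C6. C1 holds a methyl and an ethyl group and no hydrogen, while C6 is a plain methylene end. The product `C=CC[N:5]1[N:2]=[N:3][CH2:6][C@:1]1(C)CC` is a ring of five atoms in which N5 is joined to C1 and N3 to C6.

The list of changes can be read off directly. N5-C1 forms and N3-C6 forms. C1-C6 drops to a single bond, and so does N5-N2. C1 becomes a stereocentre with four different neighbours. The allyl double bond stands unchanged on both sides of the arrow. The whole reaction is `C=CC[N:5]=[N+:2]=[N-:3].CC[C:1](C)=[CH2:6]>>C=CC[N:5]1[N:2]=[N:3][CH2:6][C@:1]1(C)CC`.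

That leaves open what a drawing cannot tell. Does the path pass through an intermediate? Where on it does the transition state lie? How long are the two new bonds there? How high is the climb?

Any answer needs its conventions laid down beforehand. For bonding, the charges are IAO charges and the bond orders are of Wiberg's kind, in the IAO basis. For the energies, energies are given in electronic energy at B3LYP-D3(BJ)/def2-SVP in the gas phase, unless something else is named, and a barrier is counted from the complex of the two partners.

As for an intermediate, the path runs in one stage. The reacting atoms form a ring of five atoms at the saddle point, and judged by how far the bond changes have come, the transition state is early.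

What has to be known at the top is the separation of N5 from C1 and of N3 from C6, with the bond order across each gap. The calculation finds that 43% into the stretch of the path in which the bonds change, the electronic energy at B3LYP-D3(BJ)/def2-SVP in the gas phase stands at 19.1 kcal/mol above the complex of the two partners; N5-C1 is 2.20 Å long (bond order 0.28), N3-C6 is 2.12 Å long (0.38).

How does each new bond proceed beyond this point? In the calculation, N3-C6 reaches half of its change at 51% of the stretch of the path in which the bonds change, and N5-C1 reaches half of its change at 60% of that stretch.

Is the height of the climb a firm number? The path's own value is a 19.1 kcal/mol barrier in electronic energy above the complex of the two partners at B3LYP-D3(BJ)/def2-SVP in the gas phase. A second treatment on the same geometries returns a 24.5 kcal/mol barrier in electronic energy above the complex of the two partners at ωB97M-V/def2-TZVP//B3LYP-D3(BJ)/def2-SVP in the gas phase.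

One check remains, at the product end of the path. There the thing to look at is again the two new ring bonds, their lengths and bond orders, and where the energy stands against the complex. The computed path shows that 97% into the stretch of the path in which the bonds change, the electronic energy at B3LYP-D3(BJ)/def2-SVP in the gas phase stands at 10.8 kcal/mol below the complex of the two partners; N5-C1 is 1.66 Å long (bond order 0.84), N3-C6 is 1.52 Å long (0.97).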